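Working blind, a forecaster could see the drawn structures, the bonds that change, the level and the medium; it could see no number of the calculation. The reaction as drawn is `C[S:9]Cc1cc(F)cc(F)c1.C=C[CH2:7][Cl:3]>>C=C[CH2:7][S@+:9](C)Cc1cc(F)cc(F)c1.[Cl-:3]`. The step drawn here, read from left to right, is a bimolecular alkylation of a sulfide by an alkyl halide to a sulfonium salt. Partner A is `C[S:9]Cc1cc(F)cc(F)c1`, which bears S9, and partner B is `C=C[CH2:7][Cl:3]`, which bears Cl3 and C7. In partner A, S9 carries a methyl group and a benzyl group whose ring bears two fluorines. In partner B, C7 carries Cl3 and stands next to the carbon-carbon double bond. S9-C7 forms and C7-Cl3 breaks. The product side shows a sulfur with a formal positive charge beside a free chloride.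

The forecaster reasoned that the sulfur would attack C7 from the back. It expected the ring fluorines to draw electron density away from the sulfur and make it somewhat less nucleophilic. It expected the double bond next to C7 to ease the attack, and it judged chloride a moderate leaving group. The forecaster argued that a polar medium should stabilise the charge-separated side and the transition state. The forecaster inferred a single figure for the barrier from this balance. The forecaster pictured a roughly synchronous transition state, with C7-Cl3 clearly stretched and S9-C7 still extended. It concluded that the transition state would be central.

What remains for the calculation is the length of each bond, the look of the transition state and the height of the barrier. For the bond that forms, the calculation has S9-C7 measuring 1.84 Å at the product end of the path, against S9-C7 measuring 2.58 Å at the transition state. The forecast of 2.40 Å for S9-C7 is 0.18 Å shorter than the calculated value. For the bond that breaks, the optimised geometries show C7-Cl3 measuring 1.85 Å at the reactant end of the path, against C7-Cl3 measuring 2.52 Å at the transition state. The forecast of 2.30 Å for C7-Cl3 is 0.22 Å shorter than the calculated value. The three reacting atoms span an angle S9-C7-Cl3 of 159° at the transition state. Along the path the bonds change in one stage.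

The next question is how far each bond has come, and here the bond orders are of Wiberg's kind, in the IAO basis, at B3LYP-D3(BJ)/ma-def2-SVP (with p functions on hydrogen). The optimised structure carries an S9-C7 bond order of 0.33 at the transition state and a C7-Cl3 bond order of 0.33. S9-C7 has made 35% of its change in bond order, and C7-Cl3 has made 65% of its change in bond order. The two forming and breaking bonds have made 50% of their change in bond order on average, and the calculation adds a synchronicity of 0.70 at the transition state. By this measure the transition state is less synchronous than the forecaster pictured, with the breaking of C7-Cl3 ahead of the forming of S9-C7. The blind forecast that the transition state would be central holds: the transition state is central.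

Turning to the energies, energies are given in electronic energy with zero-point energy at M06-2X/def2-TZVP//B3LYP-D3(BJ)/ma-def2-SVP (with p functions on hydrogen) in a conductor-like polarizable continuum model of acetonitrile, unless something else is named, and a barrier is counted from the separated molecules; the geometries were optimised in that medium too. The orbitals of the separate partners include the HOMO of partner A at -6.4 eV at B3LYP-D3(BJ)/ma-def2-SVP (with p functions on hydrogen) and the LUMO of partner B at -1.0 eV at B3LYP-D3(BJ)/ma-def2-SVP (with p functions on hydrogen). On the pairing of these orbitals, the gap from the HOMO of partner A to the LUMO of partner B at B3LYP-D3(BJ)/ma-def2-SVP (with p functions on hydrogen), 5.4 eV, is smaller than the gap from the HOMO of partner B to the LUMO of partner A at B3LYP-D3(BJ)/ma-def2-SVP (with p functions on hydrogen), 6.5 eV. How the two partners share the cost of reaching the transition state comes next. The 0.6 kcal/mol of electronic energy to distort partner A, the 19.8 kcal/mol of electronic energy to distort partner B and the electronic interaction energy of -12.0 kcal/mol between them add up to the barrier of 8.4 kcal/mol in electronic energy above the separated molecules at B3LYP-D3(BJ)/ma-def2-SVP (with p functions on hydrogen) in a conductor-like polarizable continuum model of acetonitrile. Across the whole step the calculation gives a 2.5 kcal/mol reaction energy in electronic energy with zero-point energy between the separate, relaxed molecules of the two sides at M06-2X/def2-TZVP//B3LYP-D3(BJ)/ma-def2-SVP (with p functions on hydrogen) in a conductor-like polarizable continuum model of acetonitrile. The climb comes out as a barrier in electronic energy with zero-point energy above the separated molecules at M06-2X/def2-TZVP//B3LYP-D3(BJ)/ma-def2-SVP (with p functions on hydrogen) in a conductor-like polarizable continuum model of acetonitrile that comes to 21.7 kcal/mol. The blind forecast of 22.0 kcal/mol for the barrier in electronic energy with zero-point energy above the separated molecules at M06-2X/def2-TZVP//B3LYP-D3(BJ)/ma-def2-SVP (with p functions on hydrogen) in a conductor-like polarizable continuum model of acetonitrile lies 0.3 kcal/mol over the calculated value and counts as a hit.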